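`[H]/[N:6]=[CH:9]/C.C[CH:4](C)[CH2:8][OH:3]`

C4-C9 and H3-N6 on the one hand, C4-C8 and O3-H3 on the other: these four bonds are at stake in `[H]/[N:6]=[CH:9]/C.C[CH:4](C)[CH2:8][OH:3]>>C[CH:9]([NH2:6])[CH:4](C)C.[O:3]=[CH2:8]`. Steps of two public data sets, computed anew, with the same pattern of forming, breaking and order-changing bonds between the same elements make up its class. One of the two starting molecules is the imine of acetaldehyde whose nitrogen carries a hydrogen and no carbon group. Its double bond joins C9 to N6. C9 bears a methyl group and a hydrogen, and N6 bears its one hydrogen. The other molecule is the alcohol isobutanol. Its hydroxyl group consists of O3 and H3, and O3 is bonded to the methylene carbon C8. C8 bears two hydrogens and is bonded to C4, a carbon with two methyl groups and one hydrogen. Neither molecule contains a ring, and neither carries a formal charge as drawn. In this step O3-H3 breaks and H3-N6 forms, which passes the hydroxyl hydrogen from oxygen to the imine nitrogen. C4-C8 breaks and C4-C9 forms, which passes C4, with its two methyl groups and its hydrogen, from C8 to C9. C9-N6 drops to a single bond, and C8-O3 rises to a double bond. The methyl group on C9, the two methyl groups on C4 and the two hydrogens on C8 stand outside the list of changing bonds. At the saddle point the six reacting atoms C4, C8, O3, H3, N6 and C9, in that order, form a ring. The new amine has an isopropyl group on C9, and N6 is now an amino nitrogen with two hydrogens, the former H3 among them. The other product is formaldehyde, made of C8, its two hydrogens and O3. Electronic energies in the gas phase, barriers from the separated molecules; both levels on geometries from B3LYP-D3(BJ)/def2-SVP. The barrier of this step: 66.3 kcal/mol at B3LYP/def2-SVP; 58.1 kcal/mol at B3LYP-D3(BJ)/def2-SVP; the move, -8.2 kcal/mol. The 130 steps of its class computed alike show -6.7 kcal/mol in the median for that change, eight of ten between -8.1 kcal/mol and -5.5 kcal/mol: this step lies under the lower end of that span. The barrier at B3LYP/def2-SVP with the class's median added came within 1.4 kcal/mol of the barrier at B3LYP-D3(BJ)/def2-SVP in eight of ten or more of these steps: allow for as much on a next step of the class. On this step itself 66.3 kcal/mol with the median added gives 59.6 kcal/mol, 1.5 kcal/mol from the 58.1 kcal/mol at B3LYP-D3(BJ)/def2-SVP: outside that allowance; without the median added the miss is 8.2 kcal/mol; this step is itself among the 130 steps counted.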